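`COc1ccc([N+:7]([CH-:4][CH:3]=[CH2:1])=[CH2:6])cc1`

Keep your eye on four bonds, C6-C1, N7-C6, C4-C3 and C3-C1, as you read this reaction: `COc1ccc([N+:7]([CH-:4][CH:3]=[CH2:1])=[CH2:6])cc1>>COc1ccc([N:7]2[CH:4]=[CH:3][CH2:1][CH2:6]2)cc1`. As drawn, from left to right, this step is a 1,5-electrocyclisation of a C-vinyl azomethine ylide.

What has to be made? One new bond, C6-C1, which forms between two carbons that share no bond in the reactant. What has to be broken? As drawn, no bond breaks; three bonds change their order instead. Which three? N7-C6 drops to a single bond, C3-C1 drops to a single bond, and C4-C3 rises to a double bond.

Now take the reactant, beginning at the nitrogen. N7 carries the formal positive charge and has three partners: C6 through a double bond, C4 through a single bond, and a benzene ring. That ring holds a methoxy group para to N7. What sits on C6? Two hydrogens: it is a methylene end. And on C4? One hydrogen and the formal negative charge. C3 bears one hydrogen and links C4 to C1, and C1, with two hydrogens, is the second methylene end. You can trace an open chain of five atoms, C6, N7, C4, C3, C1, with a methylene end at each terminus. Each carbon of that chain bears hydrogen alone as its substituent; the benzene ring stands on N7.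

Where have the charges gone in the product? It is drawn with none. The C6-C1 bond closes a five-membered ring of N7, C4, C3, C1 and C6. N7 has three single bonds and still bears the benzene ring; C4 and C3 each bear one hydrogen on their double bond, and C1 and C6 are methylene groups of the ring.

Electronic energies in the gas phase, barriers from the reactant at its lowest located minimum; both levels on geometries from B3LYP-D3(BJ)/def2-SVP. +0.5 kcal/mol: by so much this step's barrier moves from B3LYP-D3(BJ)/def2-SVP, 9.4 kcal/mol, to B3LYP-D3(BJ)/def2-TZVP, 9.9 kcal/mol. In its class, 49 steps computed alike, the same change comes to +0.5 kcal/mol in the median and to between +0.3 kcal/mol and +1.0 kcal/mol in eight of ten: this step lies inside that span. Between B3LYP-D3(BJ)/def2-SVP and B3LYP-D3(BJ)/def2-TZVP the class's median move is small, +0.5 kcal/mol: on a next step of this class computed alike it is the allowance that counts: 0.5 kcal/mol around the barrier at B3LYP-D3(BJ)/def2-SVP with the median added, as in eight of ten or more of these steps. For this step the sum is 9.9 kcal/mol and the barrier at B3LYP-D3(BJ)/def2-TZVP 9.9 kcal/mol: 0.0 kcal/mol apart, within the allowance; taken as it is, the barrier at B3LYP-D3(BJ)/def2-SVP misses that at B3LYP-D3(BJ)/def2-TZVP by 0.5 kcal/mol; this step is one of the 49 steps counted.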